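Which atoms in this step take on new partners, and what is attached to them?

Start with the drawing and with what sits on those atoms: `[CH:8]#[N+:4][NH-:7].CC(=O)N(C)[CH:9]=[CH2:2]>>CC(=O)N(C)[C@H:9]1[CH:8]=[N:4][NH:7][CH2:2]1`. As drawn, from left to right, this step is a 1,3-dipolar cycloaddition of a nitrile imine to an alkene.

The nitrile imine is `[CH:8]#[N+:4][NH-:7]`, a chain of three atoms in which C8 carries one hydrogen and a triple bond to N4, N4 carries the positive formal charge, and N7 carries the negative formal charge and one hydrogen. No group beyond hydrogen sits at either end of this chain. The alkene is `CC(=O)N(C)[CH:9]=[CH2:2]`. Its double bond joins C9 to C2. C2 is a methylene end, while C9 carries one hydrogen and an amide nitrogen, and that nitrogen bears a methyl group and an acetyl group.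

The product, `CC(=O)N(C)[C@H:9]1[CH:8]=[N:4][NH:7][CH2:2]1`, is one molecule with a ring of five atoms: C9, C8, N4, N7 and C2. Two bonds form: C8-C9 joins the carbon end of the nitrile imine to the substituted alkene carbon, and N7-C2 joins its nitrogen end to the methylene end. C9-C2 drops to a single bond. C8-N4, triple on the left, stands double on the right, as the one double bond of the ring. The formal charges on N4 and N7 are gone, and C9 is drawn as a stereocentre.

Both levels are run on one set of geometries, from B3LYP-D3(BJ)/def2-SVP; reaction energies are differences between the separate, relaxed molecules of the two sides; electronic energies in the gas phase are used throughout. This step's reaction energy is -57.5 kcal/mol at B3LYP-D3(BJ)/def2-SVP and -62.7 kcal/mol at ωB97M-V/def2-TZVP; the shift is -5.2 kcal/mol. For this class (323 counted steps), shifts run from -6.4 kcal/mol to -2.9 kcal/mol in eight cases of ten, with a median of -5.1 kcal/mol; this step, one of those counted, lies inside that span. As to a further step of the class, the reaction energy at ωB97M-V/def2-TZVP is estimated as the one at B3LYP-D3(BJ)/def2-SVP less 5.1 kcal/mol, with a margin of 2.2 kcal/mol, that span's farthest reach from its median; the margin tells how well the one level can stand in for the other in this class, not how accurate either is. Worked on this step, -57.5 kcal/mol less 5.1 kcal/mol makes -62.6 kcal/mol, against -62.7 kcal/mol at ωB97M-V/def2-TZVP, 0.1 kcal/mol away, inside the margin.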